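`O1[C@]23[C@]1(C[C:9](=[CH2:6])[c:4]1ccccc12)[C@]1(C)C(C)(C)[C@H]3C[C@@H]1OC([C@H](O)[C@@H](NC(NC(C)(C)C)=O)c1ccccc1)=O.[C:3](F)(F)F`

How high is the barrier for this step, and how far apart are C6 and C3 at its transition state: `O1[C@]23[C@]1(C[C:9](=[CH2:6])[c:4]1ccccc12)[C@]1(C)C(C)(C)[C@H]3C[C@@H]1OC([C@H](O)[C@@H](NC(NC(C)(C)C)=O)c1ccccc1)=O.[C:3](F)(F)F>>c1c(cccc1)[C@@H]([C@H](C(O[C@H]1C[C@H]2[C@]34[C@@]([C@]1(C)C2(C)C)(C[C:9]([CH2:6][C:3](F)(F)F)[c:4]1ccccc41)O3)=O)O)NC(NC(C)(C)C)=O`?

The forecaster reasoned that a new bond at C6 would put the unpaired electron on C9 and give a tertiary benzylic radical with delocalization into the fused benzene ring. It reasoned that a strong carbon-carbon sigma bond would be gained at the cost of a weaker pi bond, and it concluded that the step should be strongly exothermic. The forecaster thought the trifluoromethyl radical highly reactive and electrophilic. It expected a good match between the singly occupied orbital of the radical and the high-lying pi orbital of the styrene-like unit. The forecaster argued that polar charge transfer from that unit to the radical should lower the barrier further. It judged C6 to be an open methylene carbon away from the ester side chain and the bridged framework, and it expected only slight hindrance there. The forecaster inferred that such an exothermic addition should have a long forming C6-C3 bond at the transition state. It assumed that the entropy penalty of bringing two partners together would be paid in large part in the reference arrangement. It expected the tighter transition state to lose some soft motions, and that loss should add some free energy.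

Now let us turn to the structures and the calculation.

The step is an addition of a carbon radical to the unsubstituted end of a vinyl arene.

The origin of both geometries and energies is OrbMol v2, which is a neural network potential.

The zero is the partners' complex, with gas-phase free energy (low modes treated after Grimme, 298 K, 1 atm).

As drawn, the reactant has a double bond between C6 and C9, with C9 bonded to the ring carbon C4, and C3 carries three fluorine atoms. The product has a new C6-C3 bond, and C6-C9 is drawn there as a single bond. The bonds to watch are C6-C9, C9-C4 and C6-C3.

Let us take the energies. The whole step carries a reaction energy of -42.7 kcal/mol between the path's two minima. For the height of the saddle point, the calculation gives a 1.9 kcal/mol barrier. The blind guess of 3.5 kcal/mol for the barrier ended up 1.6 kcal/mol too high. The start is one located arrangement of the partners, in one conformer, which need not be the lowest.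

Now for the geometry. The double bond of the reactant shows C6-C9 of length 1.33 Å at the path's start, a C6-C9 distance of 1.34 Å at the transition state and a C6-C9 distance of 1.50 Å at the path's product end. Beside it, the bond to the ring has a C9-C4 separation of 1.49 Å at the reactant end, a C9-C4 distance of 1.48 Å in the transition state and a C9-C4 distance of 1.42 Å in the path's last minimum. The bond that forms shows C6-C3 of length 1.52 Å at the product end and a C6-C3 distance of 2.60 Å at the saddle point. The guess of 2.40 Å for C6-C3 turned out 0.20 Å too short. The potential was fitted to ωB97M-V with def2-TZVPD.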